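In `FC(F)(F)c1ccc([N:7]=[N+:6]=[N-:2])cc1.CC[C:4]#[C:1]C>>CC[c:4]1[n:2][n:6][n:7](-c2ccc(C(F)(F)F)cc2)[c:1]1C`, the bonds to be made are N7-C1 and N2-C4, and none has to be broken: N7-N6, N6-N2 and C1-C4 all stay, as bonds of the new ring. The step drawn here, read from left to right, is a 1,3-dipolar cycloaddition of an azide to an alkyne.

Which molecule brings which atoms? The azide `[N-:2]=[N+:6]=[N:7]c1ccc(C(F)(F)F)cc1` brings the chain N7, N6, N2. N7 is the nitrogen bonded to the benzene ring, N6 is the central nitrogen with the formal positive charge, and N2 is the terminal nitrogen with the formal negative charge. As drawn, N7-N6 and N6-N2 are both double bonds. The alkyne `C[C:1]#[C:4]CC` brings C1 and C4, joined by the triple bond C1-C4.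

What sits at the reacting atoms? N7 carries the benzene ring, and that ring holds a trifluoromethyl group at the position opposite N7. C1 carries a methyl group and C4 an ethyl group. Neither alkyne carbon bears a hydrogen, and the two ends of the alkyne are different.

Which end meets which? As drawn, N7 bonds to C1, the carbon with the methyl group, and N2 bonds to C4, the carbon with the ethyl group.

What is new in the product `CC[c:4]1[n:2][n:6][n:7](-c2ccc(C(F)(F)F)cc2)[c:1]1C`? It holds a new five-membered triazole ring. N7 now bears C1 as well as N6 and the benzene ring, and N2 now bears C4 as well as N6. C1 keeps its methyl group and C4 its ethyl group, each as a substituent on this ring.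

Geometries from B3LYP-D3(BJ)/def2-SVP; on them electronic energies in the gas phase, barriers from the separated molecules. From M06-2X/def2-TZVP to ωB97M-V/def2-TZVP this step's barrier goes from 23.3 kcal/mol to 20.3 kcal/mol: by -3.0 kcal/mol. In its class, 125 steps computed alike, the same change comes to -2.7 kcal/mol in the median and to between -3.2 kcal/mol and -2.3 kcal/mol in eight of ten: this step lies inside that span. The barrier at M06-2X/def2-TZVP with the class's median added came within 0.5 kcal/mol of the barrier at ωB97M-V/def2-TZVP in eight of ten or more of these steps: allow for as much on a next step of the class. On this step itself 23.3 kcal/mol with the median added gives 20.6 kcal/mol, 0.3 kcal/mol from the 20.3 kcal/mol at ωB97M-V/def2-TZVP: within that allowance.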